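What is the barrier of the step `COCC[C@@:6]1(F)[N:8]=[N:4]1>>COCC[C:6]F.[N:8]#[N:4]`, and from where, at which level and in which medium is that number counted?

The reactant is a ring of three atoms. C6 carries a fluorine atom and a two-carbon chain that ends in a methoxy group, and it is bonded to both N4 and N8, which are joined to each other by a double bond. One reactant gives two products. The fluorine atom and the chain stay on C6, which has two bonds as drawn in the product. C6-N8 and C6-N4 both break, and the drawn product has a triple bond between N8 and N4. As drawn, from left to right, this step is a loss of dinitrogen from a diazirine to a carbene.

How high does the saddle point of this step stand? From which minimum is that height counted? How does the number respond to the method and to the surroundings? And where does the step end?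

What follows is electronic energy at ωB97M-V/def2-TZVP on geometries from B3LYP-D3(BJ)/def2-SVP in the gas phase, with each barrier counted from the reactant at its lowest located minimum, wherever nothing else is named. The calculation gives the step a barrier of 38.2 kcal/mol at ωB97M-V/def2-TZVP//B3LYP-D3(BJ)/def2-SVP in the gas phase, in electronic energy, above the reactant at its lowest located minimum.

Now the starting point of the count. The path itself has a minimum at its reactant end, and that minimum is a starting point of its own. The same saddle point then carries a barrier of 36.4 kcal/mol at ωB97M-V/def2-TZVP//B3LYP-D3(BJ)/def2-SVP in the gas phase, in electronic energy, above the minimum at the reactant end of the path.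

What does the method contribute? Keeping the structures of the saddle point and of the minima on both sides as B3LYP-D3(BJ)/def2-SVP gave them, the barrier in electronic energy above the reactant at its lowest located minimum in the gas phase is 36.7 kcal/mol at B3LYP-D3(BJ)/def2-SVP, 32.6 kcal/mol at B3LYP-D3(BJ)/def2-TZVP, 43.1 kcal/mol at PBE0-D3(BJ)/def2-SVP, 40.0 kcal/mol at ωB97X-D/6-311+G(d,p) and 38.2 kcal/mol at ωB97M-V/def2-TZVP. Staying with the same functional, going from B3LYP-D3(BJ)/def2-SVP to B3LYP-D3(BJ)/def2-TZVP//B3LYP-D3(BJ)/def2-SVP, in electronic energy in the gas phase, lowers the barrier, counted from the reactant at its lowest located minimum, by 4.1 kcal/mol. With a change of functional, going from B3LYP-D3(BJ)/def2-SVP to PBE0-D3(BJ)/def2-SVP//B3LYP-D3(BJ)/def2-SVP, in electronic energy in the gas phase, raises the barrier, counted from the reactant at its lowest located minimum, by 6.4 kcal/mol. With functional and basis set both changed, going from B3LYP-D3(BJ)/def2-SVP to ωB97X-D/6-311+G(d,p)//B3LYP-D3(BJ)/def2-SVP, in electronic energy in the gas phase, raises the barrier, counted from the reactant at its lowest located minimum, by 3.3 kcal/mol.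

What does a continuum around the molecule do to the barrier? Two solvents and two continuum models give four comparisons. For the first solvent, going from the gas phase to a conductor-like polarizable continuum model of acetonitrile at B3LYP-D3(BJ)/def2-SVP, in electronic energy, moves the barrier, counted from the reactant at its lowest located minimum, by 0.6 kcal/mol: the two values count as about the same, and going from the gas phase to the SMD (solvation model based on density) continuum model of acetonitrile at B3LYP-D3(BJ)/def2-SVP, in electronic energy, raises the barrier, counted from the reactant at its lowest located minimum, by 1.4 kcal/mol. For the second solvent, going from the gas phase to a conductor-like polarizable continuum model of toluene at B3LYP-D3(BJ)/def2-SVP, in electronic energy, moves the barrier, counted from the reactant at its lowest located minimum, by 0.3 kcal/mol: the two values count as about the same, and going from the gas phase to the SMD (solvation model based on density) continuum model of toluene at B3LYP-D3(BJ)/def2-SVP, in electronic energy, moves the barrier, counted from the reactant at its lowest located minimum, by 0.8 kcal/mol: the two values count as about the same.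

The last question is where the step leads. The path closes with a 12.1 kcal/mol reaction energy at B3LYP-D3(BJ)/def2-SVP in the gas phase, in electronic energy, between the minima at the two ends of the path. The step also carries a 6.8 kcal/mol reaction energy at ωB97M-V/def2-TZVP//B3LYP-D3(BJ)/def2-SVP in the gas phase, in electronic energy, between the minima at the two ends of the path.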